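In `[N-:3]=[N+:1]=[O:6].CC(=O)[C:4]1=[CH:5]C(=O)C=CC1=O>>CC(=O)[C@@:4]12C(=O)C=CC(=O)[C@@H:5]1[O:6][N:1]=[N:3]2` the bonds to be made are O6-C5 and N3-C4. O6-N1 drops to a single bond, and C5-C4 drops to a single bond. As drawn, from left to right, this step is a 1,3-dipolar cycloaddition of nitrous oxide to an alkene. The first molecule, nitrous oxide, `[N-:3]=[N+:1]=[O:6]`, is a chain of three atoms with N1 in the middle: N3 carries the formal negative charge, N1 the formal positive charge, and O6 stands at the far end. The second molecule, `CC(=O)[C:4]1=[CH:5]C(=O)C=CC1=O`, is an acetyl-substituted para-benzoquinone, a six-membered carbon ring with two ring carbonyl groups. C5-C4 is the ring double bond that reacts. C4 carries the acetyl group and is bonded to one ring carbonyl carbon; C5 carries a hydrogen and is bonded to the other ring carbonyl carbon. The product, `CC(=O)[C@:4]12[N:3]=[N:1][O:6][C@H:5]1C(=O)C=CC2=O`, holds a new five-membered ring of C4, N3, N1, O6 and C5, with a double bond between N3 and N1, fused to the six-membered ring at C5-C4. C4 bears N3 beside the acetyl group, C5 bears O6 beside its hydrogen, and the product carries no formal charge. Gas phase, electronic energies, barriers from the separated molecules; the geometries come from B3LYP-D3(BJ)/def2-SVP. This step's barrier is 24.6 kcal/mol at B3LYP-D3(BJ)/def2-SVP and 28.2 kcal/mol at B3LYP-D3(BJ)/def2-TZVP: it moves by +3.6 kcal/mol. Eight of ten of the 79 steps of its class computed alike show a move between +3.0 kcal/mol and +4.1 kcal/mol, with a median of +3.5 kcal/mol: this step lies inside that span. For a next step computed alike expect the barrier at B3LYP-D3(BJ)/def2-TZVP within 0.6 kcal/mol of its barrier at B3LYP-D3(BJ)/def2-SVP plus the class's median: it held in eight of ten or more of these steps. With nothing added this step's barriers at B3LYP-D3(BJ)/def2-SVP and at B3LYP-D3(BJ)/def2-TZVP lie 3.6 kcal/mol apart; the class's median added gives a sum of 28.1 kcal/mol, 0.1 kcal/mol away: within the allowance. This step belongs to the 79 steps counted.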